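`C[C@:1]1(c2cccnc2)[CH:5]=[CH:2][C:9]1=O`

What does exchanging the 3-pyridyl group on C1 for a trimethylsilyl group do to the barrier of a cyclobutenone ring opening?

The 3-pyridyl member opens as `C[C@:1]1(c2cccnc2)[CH:5]=[CH:2][C:9]1=O>>C/[C:1](c1cccnc1)=[CH:5]/[CH:2]=[C:9]=O`. C1 carries a methyl group and the 3-pyridyl group, and it is bonded to C5 of the ring double bond and to the carbonyl carbon C9. The partner `C[C@@:1]1([Si](C)(C)C)[CH:5]=[CH:2][C:9]1=O` has the same ring and the same methyl group, with a trimethylsilyl group on C1 in place of the 3-pyridyl group. The exchanged group sits directly on an atom that loses a bond: C9-C1 breaks. C2-C5 drops to a single bond, while C5-C1 and C9-C2 each rise to a double bond. The product is a ketene with C9 as its central carbon.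

The forecaster pictured the varied group turning inward toward the ketene end and the methyl group turning outward. The forecaster thought the trimethylsilyl group would help the breaking C9-C1 bond as a donor through its carbon-silicon bond, and its acceptor side should soften the inward turn. The long bond from C1 to silicon would also keep its methyl groups away from the ketene end. The 3-pyridyl group should conjugate with the growing C5-C1 double bond, but it would have to twist away from the oxygen and give up part of that conjugation. The forecaster expected the trimethylsilyl member to have the lower barrier, and it reasoned that the 3-pyridyl member would lie above it by a stated gap.

Barriers are counted from the minimum at the reactant end of the path; unless something else is named they are given in electronic energy, in the gas phase, at ωB97M-V/def2-TZVP//B3LYP-D3(BJ)/def2-SVP. The order of the two members: the blind forecast that the trimethylsilyl member would have the lower barrier holds: the barrier in electronic energy above the minimum at the reactant end of the path at ωB97M-V/def2-TZVP//B3LYP-D3(BJ)/def2-SVP in the gas phase for the 3-pyridyl member, 28.5 kcal/mol, is higher than that for the trimethylsilyl member, 23.6 kcal/mol. The blind forecast of 2.0 kcal/mol for the gap by which the trimethylsilyl member would lie below the other, both barriers taken in electronic energy above the minimum at the reactant end of the path at ωB97M-V/def2-TZVP//B3LYP-D3(BJ)/def2-SVP in the gas phase, came out 2.9 kcal/mol too small. With the group on C1 exchanged, the barrier in electronic energy above the minimum at the reactant end of the path at ωB97M-V/def2-TZVP//B3LYP-D3(BJ)/def2-SVP in the gas phase of the 3-pyridyl member lies 4.9 kcal/mol above that of the trimethylsilyl member.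

Now the transition states of the two members. The bond to look at is C9-C1, which joins the substituted carbon to the carbonyl carbon. By bond order is meant the Wiberg bond order in the IAO basis, at B3LYP-D3(BJ)/def2-SVP. For this breaking bond, the share of its change in bond order that C9-C1 has made at the transition state of the trimethylsilyl member, 58%, and that at the transition state of the 3-pyridyl member, 60%, are about the same. On the position along the path, the transition state is central in both members.

Where does each step end? The reaction energy in electronic energy between the minima at the two ends of the path at ωB97M-V/def2-TZVP//B3LYP-D3(BJ)/def2-SVP in the gas phase for the trimethylsilyl member, 0.3 kcal/mol, is higher than that for the 3-pyridyl member, -4.0 kcal/mol.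

A second pair of barriers completes the comparison. The 3-pyridyl member has a 24.2 kcal/mol barrier in electronic energy above the minimum at the reactant end of the path at B3LYP-D3(BJ)/def2-SVP in the gas phase for the 3-pyridyl member. The trimethylsilyl member has a 20.5 kcal/mol barrier in electronic energy above the minimum at the reactant end of the path at B3LYP-D3(BJ)/def2-SVP in the gas phase for the trimethylsilyl member.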